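Question: for the step `[H]/N=[C:2](\C)[CH:9](N)[CH2:7][O:5]C>>N[CH:9]=[CH2:7].[H]/N=[C:2](\C)[O:5]C`, what does a reading of the structures alone say on the barrier, on the two breaking bonds and on the look of the transition state, and what does the calculation say on each item?

The forecaster thought at once of a four-centre fragmentation. It pictured the methoxy oxygen handed over to the imine carbon while the carbon skeleton gives up a two-carbon piece. The forecaster reasoned that a ring this small at the saddle point would be an electronically unfavourable arrangement, so that the barrier should be very high. Against this the forecaster argued that three features could bring the barrier down within the range it had in mind. The amino group was thought to lend its lone pair to the developing double bond and to steady positive charge on the carbon fragment. The imine carbon was thought to be an unsaturated acceptor, so that the oxygen lone pair could attack its pi system. Both products were thought to be conjugated, and the forecaster concluded that the barrier should sit at the bottom of its range.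

On the geometry, the forecaster expected the carbon-oxygen bond that breaks to be strongly stretched, with methoxide-like character on the oxygen. The carbon-carbon bond that breaks should also be noticeably lengthened, because the forecaster thought the amino group would assist its cleavage. The forecaster judged that neither breaking bond would be gone at the saddle point and that the new bond would be only partly made, so it guessed a central transition state.

The drawn structures themselves say this. The reactant is `[H]/N=[C:2](\C)[CH:9](N)[CH2:7][O:5]C`. In it C2 is the imine carbon and carries a methyl group. C9 carries the amino group and is bonded to both C2 and C7. C7 is a methylene carbon bonded to O5, and O5 carries a methyl group. The products are `N[CH:9]=[CH2:7]` and `[H]/N=[C:2](\C)[O:5]C`. Between the reactant and the products, C2-O5 forms, C9-C2 breaks and C7-O5 breaks. C9-C7 rises to a double bond. The reacting atoms C2, C9, C7 and O5 form a ring of four atoms at the transition state.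

The energies are electronic energies at B3LYP-D3/TZVP in the gas phase, each side as the set optimised it, each molecule on its own: the energies and the saddle point come from the RGD1 data set, which assigned the saddle point to this reaction with a trained classifier and reports no path followed from it at a DFT level. Ours are the bond orders (Wiberg, IAO basis) and the IAO charges, at B3LYP-D3(BJ)/def2-SVP on the set's geometries.

The geometry comes before the energies, and the carbon-carbon bond of the ring is taken up at once. The optimised saddle point has C9-C2 at 1.92 Å at the transition state. For this distance, the forecast of 1.90 Å for C9-C2 was 0.02 Å too short, which counts as a hit. The carbon-oxygen bond that is given up appears as C7-O5 at 1.86 Å. The forecast of 2.10 Å for C7-O5 was 0.24 Å too long. The new bond closes the ring, with C2-O5 at 1.59 Å.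

Next to the lengths stand the bond orders of the same picture. The analysis assigns C2-O5 with a bond order of 0.68 and C9-C7 with a bond order of 1.25. For the two breaking bonds, the bond order of C9-C2 at the transition state, 0.50, and that of C7-O5, 0.45, are about the same. Expressed as shares of each bond's change, C9-C2 has made 49% of its change in bond order at the transition state, and C7-O5 has made 53% of its change in bond order. For the new bond, C2-O5 has made 63% of its change in bond order. Over all three, on average the three forming and breaking bonds stand at 55% of their change in bond order. The same analysis yields a synchronicity of 0.93 at the transition state. As to where the saddle point stands between the two sides, the blind forecast that the transition state would be central holds: this is a central transition state.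

The energies remain. The products come out with a 6.1 kcal/mol reaction energy. The back reaction has a reverse barrier of 65.6 kcal/mol above the separate products. In the forward direction the calculation finds a barrier above the reactant that comes to 71.6 kcal/mol. On that height, the blind forecast of 72.0 kcal/mol for the barrier was 0.4 kcal/mol too high, which counts as a hit.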